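How high is the barrier when this ring gives up two of its hydrogens, and what does the transition state look like?

Let us start with what the forecaster could see, and what it could not. It saw the structures, the bonds that change, the level of theory and the medium, and it saw no number from the calculation. Here is the reaction as drawn: `C[C:8]1=[CH:3][CH2:7][C:10](c2ccc(C(F)(F)F)cc2)=[CH:6][CH2:1]1>>C[c:8]1[cH:3][cH:7][c:10](-c2ccc(C(F)(F)F)cc2)[cH:6][cH:1]1.[H][H]`. The step drawn here, read from left to right, is a loss of dihydrogen from a cyclohexa-1,4-diene to an arene.

Read the structures slowly with me. The reactant is a six-membered ring. C1 and C7 are its two methylene carbons, and they stand across the ring from each other. C1 holds H1 and C7 holds H7. A methyl group stands on C8, and an aryl group carrying a trifluoromethyl group stands on C10. So C1-H1 and H7-C7 break, H7-H1 forms, and the ring ends as an arene bearing both groups.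

Now the reasoning from those structures. The forecaster reasoned that both groups would mostly ride along, with neither of them on a reacting carbon. The aryl group should slightly stabilise the developing ring through its conjugation. The trifluoromethyl group was thought to matter little at its remote position. The barrier should therefore stay close to that of the parent diene. The forecaster argued that the cost would lie in C1-H1 and H7-C7 being largely broken while H7-H1 would be only partly formed. It expected the stabilisation of the new ring to arrive mostly after the transition state. The forecaster pictured the two bonds to carbon stretched past their resting length and still unbroken. The distance between the hydrogens should exceed that in free dihydrogen and still be clearly bonding. The forecaster concluded that bond breaking and bond making would be balanced, and that the transition state would be central rather than early or late.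

Now we turn to the calculation. For everything that comes now, energies are given in free energy (low modes after Grimme, 1 M) at ωB97M-V/def2-TZVP//B3LYP-D3(BJ)/def2-SVP in the gas phase, unless something else is named, and a barrier is counted from the minimum at the reactant end of the path. The climb to the transition state comes to a 45.8 kcal/mol barrier in free energy (low modes after Grimme, 1 M) above the minimum at the reactant end of the path at ωB97M-V/def2-TZVP//B3LYP-D3(BJ)/def2-SVP in the gas phase. The blind forecast of 42.0 kcal/mol for the barrier in free energy (low modes after Grimme, 1 M) above the minimum at the reactant end of the path at ωB97M-V/def2-TZVP//B3LYP-D3(BJ)/def2-SVP in the gas phase was 3.8 kcal/mol too low. The step as a whole carries a reaction energy of -7.7 kcal/mol in free energy (low modes after Grimme, 1 M) between the minima at the two ends of the path at ωB97M-V/def2-TZVP//B3LYP-D3(BJ)/def2-SVP in the gas phase.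

Let us look at the saddle point itself, which has a single imaginary frequency of 1440i cm-1. Take the bond on C7 next: the ring begins with H7-C7 at 1.11 Å at the reactant end of the path, and the saddle point has H7-C7 at 1.50 Å at the transition state. The forecast of 1.45 Å for H7-C7 was 0.05 Å too short, which counts as a hit. Across the ring, the diene has C1-H1 at 1.11 Å at the reactant end of the path, and the saddle point has C1-H1 at 1.51 Å at the transition state. H7-C7 at the transition state, 1.50 Å, and C1-H1, 1.51 Å, are about the same. The departing dihydrogen ends with H7-H1 at 0.76 Å at the product end of the path, and the optimised saddle point has H7-H1 at 1.03 Å at the transition state. The forecast of 1.02 Å for H7-H1 was 0.01 Å too short, which counts as a hit.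

For the look of the transition state we need one more convention: by bond order is meant the Wiberg bond order in the IAO basis, by charge the IAO charge, at B3LYP-D3(BJ)/def2-SVP. The charges on the reacting atoms come next. H7 carries a charge of 0.13 e on H7 at the reactant end of the path and then a charge of 0.03 e on H7 at the transition state. C7 carries a charge of -0.24 e on C7 at the reactant end of the path and then a charge of -0.15 e on C7 at the transition state. On the other side of the ring, H1 carries a charge of 0.13 e on H1 at the reactant end of the path and then a charge of 0.03 e on H1 at the transition state, while C1 carries a charge of -0.25 e on C1 at the reactant end of the path and then a charge of -0.16 e on C1 at the transition state.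

Now the bonds themselves. The three reacting bonds show an H7-C7 bond order of 0.46, a C1-H1 bond order of 0.45 and an H7-H1 bond order of 0.43. The two bonds drawn double in the diene show a C3-C8 bond order of 1.66 and a C6-C10 bond order of 1.62. H7-C7 stands at 51% of its change in bond order, and C1-H1 stands at 51% of its change in bond order. H7-H1 stands at 43% of its change in bond order. Along the path C1-H1 and H7-C7 change together, and along the path the bonds change in one stage. The saddle point has a synchronicity of 0.94 at the transition state. The three forming and breaking bonds have made 48% of their change in bond order on average at the transition state. The blind forecast that the transition state would be central holds: this is a central transition state.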